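How high is the barrier of the step `CO[c:4]1o[cH:6][cH:3][cH:9]1.Fc1cc(F)cc(C[CH:5]=[O:7])c1>>CO[C@:4]12O[C@H:6]([CH:3]=[CH:9]1)[C@H:5](Cc1cc(F)cc(F)c1)[O:7]2` at each level of theory applied to its structures?

The ring in which the bonds change runs at the saddle point through six reacting atoms: C4, C9, C3, C6, C5 and O7. This saddle point is endo. In the diene `CO[c:4]1[cH:9][cH:3][cH:6]o1`, C4 carries the methoxy group, and C6 is the carbon on the opposite side of the ring oxygen. C5 and O7 are the carbon and the oxygen of the aldehyde group in `[O:7]=[CH:5]Cc1cc(F)cc(F)c1`. Two bonds form: C6-C5 closes on one side of the ring, and C4-O7 closes on the other. C6-C3 drops to a single bond, C9-C4 drops to a single bond and C5-O7 drops to a single bond, while C3-C9 rises to a double bond. In the product `CO[C@@:4]12[CH:9]=[CH:3][C@@H:6](O1)[C@H:5](Cc1cc(F)cc(F)c1)[O:7]2`, C4 carries three oxygen atoms: the methoxy oxygen, the old ring oxygen and O7. The old ring oxygen now forms a bridge between C4 and C6, and the difluorophenyl ring stays attached to C5 through its methylene group.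

The step drawn here, read from left to right, is a hetero-Diels-Alder reaction of a diene with a heterodienophile.

The saddle point and the minima on both sides were optimised at B3LYP-D3(BJ)/def2-SVP, and every other level is a single point on those structures. Two questions are open. How high does the saddle point stand above the two starting molecules, and what is the energy balance between the two sides of the step? Each level has to answer both.

The setting, unless another is named: electronic energy, B3LYP-D3(BJ)/def2-SVP, the gas phase, with a barrier measured from the separated molecules.

At the level of the optimisation, the calculation gives a barrier of 8.9 kcal/mol at B3LYP-D3(BJ)/def2-SVP in the gas phase, in electronic energy, above the separated molecules. The balance of the step stands at a reaction energy of -3.1 kcal/mol at B3LYP-D3(BJ)/def2-SVP in the gas phase, in electronic energy, between the separate, relaxed molecules of the two sides.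

The next single point yields a barrier of 9.8 kcal/mol at M06-2X/6-31G(d)//B3LYP-D3(BJ)/def2-SVP in the gas phase, in electronic energy, above the separated molecules. For the two sides of the step, it has a reaction energy of -11.0 kcal/mol at M06-2X/6-31G(d)//B3LYP-D3(BJ)/def2-SVP in the gas phase, in electronic energy, between the separate, relaxed molecules of the two sides. From B3LYP-D3(BJ)/def2-SVP to M06-2X/6-31G(d)//B3LYP-D3(BJ)/def2-SVP the barrier, counted from the separated molecules, moves by 0.9 kcal/mol: the two values count as about the same; both barriers are in electronic energy in the gas phase.

The remaining single point changes the basis set and yields a barrier of 14.5 kcal/mol at M06-2X/def2-TZVP//B3LYP-D3(BJ)/def2-SVP in the gas phase, in electronic energy, above the separated molecules. Its balance for the step is a reaction energy of -5.4 kcal/mol at M06-2X/def2-TZVP//B3LYP-D3(BJ)/def2-SVP in the gas phase, in electronic energy, between the separate, relaxed molecules of the two sides. From B3LYP-D3(BJ)/def2-SVP to M06-2X/def2-TZVP//B3LYP-D3(BJ)/def2-SVP the barrier, counted from the separated molecules, rises by 5.6 kcal/mol; both barriers are in electronic energy in the gas phase.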